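You start from the drawing, and from the groups on and next to the reacting atoms: `[H]/N=[CH:2]\[N:5]=[CH:3]/[CH2:7]O>>O[CH3:7].N=[C:2]=[N+:5]=[CH-:3]`. This step is classed by the bonds that change in it: a carbon-hydrogen bond forms, a carbon-carbon bond breaks, a carbon-hydrogen bond breaks and a carbon-nitrogen single bond becomes a double bond; the other members are steps that start from one molecule, taken from two public data sets and computed anew, that share this pattern. The class takes in which changing bonds share an atom and leaves out all else in a structure; in size the members go up to 10 non-hydrogen atoms.

What does the reactant look like? It is one open chain of six non-hydrogen atoms. At one end stands an imine nitrogen with its hydrogen, double-bonded to C2. C2 carries one hydrogen, H2, and is singly bonded to N5. N5 is double-bonded to C3, which carries one hydrogen and the methylene carbon C7. C7 bears a hydroxyl group at the other end of the chain. Between C2 and C7 stand two atoms, N5 and C3.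

Which atoms do the changing bonds share? Read along their shared atoms, the four bonds run N5, C2, H2, C7, C3. C2-H2 breaks and C7-H2 forms. C7-C3 breaks, and C2-N5 rises to a double bond. What comes out? Two molecules. One is methanol, whose carbon C7 now bears the former H2 beside the hydroxyl group. The other is a chain of four non-hydrogen atoms: C2 has lost its hydrogen and has double bonds to both nitrogens, N5 carries a formal positive charge, and C3, with its one hydrogen, carries a formal negative charge.

B3LYP-D3(BJ)/def2-SVP, gas phase, for energies, geometries and harmonic frequencies alike; in this class one molecule passes through the saddle point, and both barriers count from the minimum at the reactant end of the path. Vibrations keep half a quantum each even at absolute zero: the zero-point energy; its change on the way to the saddle point goes into the barrier. The electronic barrier of this step, 91.7 kcal/mol, becomes 85.7 kcal/mol with zero-point energy: the correction amounts to -6.0 kcal/mol. The class is counted over 69 steps: their median correction is -5.8 kcal/mol, and four in five of them fall between -6.5 kcal/mol and -4.4 kcal/mol; the step told here lies inside that range. For a further step of the class: its electronic barrier less 5.8 kcal/mol, margin 1.4 kcal/mol: enough in at least four of five counted steps. Checked on this step itself: 85.9 kcal/mol from the rule, 85.7 kcal/mol from the calculation, a distance of 0.2 kcal/mol, inside the margin. For steps of this kind the more reliable ωB97M-V/def2-TZVP puts the electronic barrier about 9 kcal/mol higher than B3LYP-D3(BJ)/def2-SVP does, which would make it about 101 kcal/mol for this step.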